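The reaction as drawn is `CO[C:8]1=[CH:5][C:4](=O)[C@@H:6]1[Si](C)(C)C>>CO/[C:8]([CH:5]=[C:4]=O)=[CH:6]\[Si](C)(C)C`. Start with the left side. The ring holds four carbons. C4 is the carbonyl carbon, C5 next to it carries one hydrogen, C8 carries the methoxy group, and C6 carries the trimethylsilyl group and one hydrogen. C5 and C8 share the ring double bond, and C6 closes the ring by its bond to C4. So the silicon-bearing carbon sits directly on the carbonyl carbon, and the methoxy-bearing carbon sits on the other side of that same silicon-bearing carbon.

The bond that breaks is C4-C6. On the right side, C4-C5 rises to a double bond, so C4 ends up doubly bonded to both C5 and oxygen. C8-C6 rises to a double bond as well, and C5-C8 drops to a single bond. The methoxy group stays on C8 and the trimethylsilyl group stays on C6.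

As drawn, from left to right, this step is an electrocyclic ring opening of a cyclobutenone to a vinylketene.

How high is the climb to the saddle point? And when someone hands me "the barrier" for this step, which number am I holding? One saddle point can be quoted in several kinds of energy, so how far apart do those figures lie here?

What follows is electronic energy at ωB97M-V/def2-TZVP on geometries from B3LYP-D3(BJ)/def2-SVP in the gas phase wherever nothing else is named, with each barrier counted from the reactant at its lowest located minimum. The bare starting figure for this step is a barrier of 26.1 kcal/mol in electronic energy above the reactant at its lowest located minimum at ωB97M-V/def2-TZVP//B3LYP-D3(BJ)/def2-SVP in the gas phase.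

Now take the kinds of energy one at a time. With zero-point energy counted in, the saddle point stands at a barrier of 24.5 kcal/mol in electronic energy with zero-point energy above the reactant at its lowest located minimum at ωB97M-V/def2-TZVP//B3LYP-D3(BJ)/def2-SVP in the gas phase. Enthalpy is the next kind, and the step has a barrier of 24.6 kcal/mol in enthalpy above the reactant at its lowest located minimum at ωB97M-V/def2-TZVP//B3LYP-D3(BJ)/def2-SVP in the gas phase. Free energy with every vibration treated as harmonic comes next, and here the calculation finds a barrier of 24.2 kcal/mol in free energy (harmonic, 1 atm) above the reactant at its lowest located minimum at ωB97M-V/def2-TZVP//B3LYP-D3(BJ)/def2-SVP in the gas phase.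

Soft vibrations get a separate treatment. The method after Grimme gives each vibration an entropy between that of a harmonic oscillator and that of a free rotor, the softer the vibration the closer to the rotor, while zero-point energy and enthalpy stay harmonic. Treated that way, the step has a barrier of 24.4 kcal/mol in free energy (low modes after Grimme, 1 atm) above the reactant at its lowest located minimum at ωB97M-V/def2-TZVP//B3LYP-D3(BJ)/def2-SVP in the gas phase.

The last choice is the standard state. Harmonic free energy in the other standard state comes out as a barrier of 24.2 kcal/mol in free energy (harmonic, 1 M) above the reactant at its lowest located minimum at ωB97M-V/def2-TZVP//B3LYP-D3(BJ)/def2-SVP in the gas phase. The Grimme treatment in that same standard state comes out as a barrier of 24.4 kcal/mol in free energy (low modes after Grimme, 1 M) above the reactant at its lowest located minimum at ωB97M-V/def2-TZVP//B3LYP-D3(BJ)/def2-SVP in the gas phase.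

Where does the step lead? The step has a 6.9 kcal/mol reaction energy in electronic energy between the minima at the two ends of the path at ωB97M-V/def2-TZVP//B3LYP-D3(BJ)/def2-SVP in the gas phase. The geometry level shows a 5.3 kcal/mol reaction energy in electronic energy between the minima at the two ends of the path at B3LYP-D3(BJ)/def2-SVP in the gas phase.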